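Two structures, nothing else: `COc1ccccc1S[C:7]([O:5][CH2:8][CH:4]=[CH2:1])=[S:3]>>COc1ccccc1S[C:7](=[O:5])[S:3][CH2:1][CH:4]=[CH2:8]`. The forecaster thought of the trade at C7 straight away: a carbonyl gained and a thiocarbonyl lost. As drawn, from left to right, this step is a concerted [3,3] rearrangement of an O-allylic thiono compound to the S-allylic thiolo compound.

I read the left side. C7 is double-bonded to S3 and singly bonded to O5. C7 also carries the sulfur of the methoxyphenyl thio group. O5 is joined to C8, C8 to C4, and C4 is double-bonded to C1. Now the right side. C7 is double-bonded to O5 and singly bonded to S3. S3 is joined to C1, C1 to C4, and C4 is double-bonded to C8. The chain is the same three carbons on both sides. Only its point of attachment moves, from C8 to C1. The methoxyphenyl group stays as drawn, and I set it aside.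

I commit to the bookkeeping. S3-C1 forms. O5-C8 breaks. C7-O5 rises to a double bond and S3-C7 drops to a single bond. C8-C4 rises to a double bond and C4-C1 drops to a single bond. Six atoms take part: S3, C7, O5, C8, C4 and C1.

Back to the forecaster. It reasoned that the carbonyl should be much more stable than the thiocarbonyl. It expected a clearly exergonic step. The forecaster concluded that the transition state should be early and close to the reactant. It expected O5-C8 to be stretched only moderately. It expected S3-C1 to stay long at that point. The forecaster reasoned that a large, soft sulfur could reach for C1 at long range. It guessed a length for each of the two bonds on those grounds. For the height of the barrier, the forecaster reasoned that such a shift should go on gentle heating. It guessed a barrier to suit.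

Now the calculation, one item at a time. The path has a single stage. The reacting atoms form a ring of six atoms at its saddle point, in the chair form. That saddle point carries a single imaginary frequency of 388i cm-1. Of the stretching of the two forming and breaking bonds in the imaginary mode, O5-C8 makes up 78%.

Next, the forming bond. The product end of the path has S3-C1 at 1.85 Å at the product end of the path, and the saddle point has S3-C1 at 2.63 Å at the transition state. The forecast of 2.55 Å for S3-C1 is 0.08 Å shorter than the calculated value and counts as a hit.

The breaking bond I follow from the other end. Starting from O5-C8 at 1.44 Å at the reactant end of the path, the calculation arrives at O5-C8 at 1.91 Å at the transition state. The forecast of 2.00 Å for O5-C8 is 0.09 Å longer than the calculated value and counts as a hit.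

Lengths are done. Bond orders are Wiberg bond orders in the IAO basis and charges are IAO charges, at B3LYP-D3(BJ)/def2-SVP. How far has each bond come? The two bonds in question carry an S3-C1 bond order of 0.28 at the transition state and an O5-C8 bond order of 0.42. The neighbouring ring bonds at C7 carry a C7-O5 bond order of 1.41 and an S3-C7 bond order of 1.42. The allyl chain carries a C8-C4 bond order of 1.35 and a C4-C1 bond order of 1.59. I also check one atom of the ring: O5 has -0.29 e on O5 at the reactant end of the path and -0.39 e on O5 at the transition state.

Now I put the progress into percentages. S3-C1 stands at 29% of its change in bond order, and O5-C8 stands at 54% of its change in bond order. The two forming and breaking bonds have made 41% of their change in bond order on average. At the transition state, O5-C8 is further along than S3-C1. The last figure for the geometry is a synchronicity of 0.69 at the transition state. The blind forecast that the transition state would be early does not hold: the saddle point is central.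

That leaves the height of the climb. Barriers are counted from the reactant at its lowest located minimum; unless something else is named they are given in free energy (harmonic, 1 M), in the gas phase, at ωB97M-V/def2-TZVP//B3LYP-D3(BJ)/def2-SVP. Across the step the calculation has a reaction energy in free energy (harmonic, 1 M) between the separate, relaxed molecules of the two sides at ωB97M-V/def2-TZVP//B3LYP-D3(BJ)/def2-SVP in the gas phase that comes to -15.9 kcal/mol. For the barrier I go through each method in turn. The barrier in free energy (harmonic, 1 M) above the reactant at its lowest located minimum in the gas phase, always with the saddle point and the minima on both sides as optimised at B3LYP-D3(BJ)/def2-SVP, comes to 24.2 kcal/mol at B3LYP-D3(BJ)/def2-SVP, 30.0 kcal/mol at M06-2X/6-31G(d), 27.3 kcal/mol at PBE0-D3(BJ)/def2-SVP, 25.8 kcal/mol at PBE0-D3(BJ)/def2-TZVP and 28.8 kcal/mol at ωB97M-V/def2-TZVP. The blind forecast of 26.0 kcal/mol for the barrier in free energy (harmonic, 1 M) above the reactant at its lowest located minimum at ωB97M-V/def2-TZVP//B3LYP-D3(BJ)/def2-SVP in the gas phase lies 2.8 kcal/mol under the calculated value.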